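Start with what sits on the reacting atoms in `Cl[C:4]1=[CH:7][CH:2]=[CH:1]C1.c1coc(C[CH:6]=[O:3])n1>>Cl[C@@:4]12C[C@@H:1]([CH:2]=[CH:7]1)[O:3][C@@H:6]2Cc1ncco1`. On the left you have a five-membered carbon ring with the double bonds C4-C7 and C2-C1. Chlorine sits on C4, C1 carries only hydrogen, and both C4 and C1 are joined to the ring's methylene carbon. In the second molecule C6 is an aldehyde carbon, double-bonded to O3, and a methylene group links C6 to an oxazole ring.

As drawn, from left to right, this step is a hetero-Diels-Alder reaction of a diene with a heterodienophile.

So what has to change? C4-C6 forms and C1-O3 forms. C6-O3 drops to a single bond, C4-C7 drops to a single bond, C2-C1 drops to a single bond, and C7-C2 rises to a double bond. At the transition state the reacting atoms form a ring of six atoms, and that transition state is exo.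

What might you look for from the structures alone? The forecaster reasoned that the aldehyde would be a reluctant partner because its carbon-oxygen double bond should be strong. It expected the chlorine on C4 to raise the barrier slightly by pulling electron density from that end of the diene. The forecaster assumed that the group on C6 would add a mild cost of its own. The forecaster concluded that the barrier should stand distinctly above that of an all-carbon cycloaddition of cyclopentadiene.

And the energy of the whole step? The forecaster reasoned that two pi bonds would be traded for two sigma bonds. It expected the loss of the strong carbonyl pi bond and the price of the bicyclic skeleton with its chlorinated bridgehead to leave a step clearly downhill and much less so than a carbon-only cycloaddition.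

Now you can turn to the calculation. What follows is electronic energy at ωB97M-V/def2-TZVP on geometries from B3LYP-D3(BJ)/def2-SVP in the gas phase, with each barrier counted from the separated molecules, wherever nothing else is named.

How high is the saddle point? The calculation finds a 20.6 kcal/mol barrier at ωB97M-V/def2-TZVP//B3LYP-D3(BJ)/def2-SVP in the gas phase, in electronic energy, above the separated molecules.

The blind forecast of 26.0 kcal/mol for the barrier in electronic energy above the separated molecules at ωB97M-V/def2-TZVP//B3LYP-D3(BJ)/def2-SVP in the gas phase lies 5.4 kcal/mol over the calculated value.

Take the next kind of energy and you meet a 22.9 kcal/mol barrier at ωB97M-V/def2-TZVP//B3LYP-D3(BJ)/def2-SVP in the gas phase, in electronic energy with zero-point energy, above the separated molecules.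

What is the enthalpy of activation? It is the heat content of the saddle point minus that of the starting molecules, with zero-point and thermal motion counted in.

For this step you get a 22.0 kcal/mol barrier at ωB97M-V/def2-TZVP//B3LYP-D3(BJ)/def2-SVP in the gas phase, in enthalpy, above the separated molecules.

Free energy brings a 36.9 kcal/mol barrier at ωB97M-V/def2-TZVP//B3LYP-D3(BJ)/def2-SVP in the gas phase, in free energy (harmonic, 1 atm), above the separated molecules.

With the low modes after Grimme, the same saddle point shows a 37.4 kcal/mol barrier at ωB97M-V/def2-TZVP//B3LYP-D3(BJ)/def2-SVP in the gas phase, in free energy (low modes after Grimme, 1 atm), above the separated molecules.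

A different standard state brings a 35.0 kcal/mol barrier at ωB97M-V/def2-TZVP//B3LYP-D3(BJ)/def2-SVP in the gas phase, in free energy (harmonic, 1 M), above the separated molecules.

With both treatments at once you have a 35.5 kcal/mol barrier at ωB97M-V/def2-TZVP//B3LYP-D3(BJ)/def2-SVP in the gas phase, in free energy (low modes after Grimme, 1 M), above the separated molecules.

Where does the step lead?

The path closes with a reaction energy of -5.6 kcal/mol at ωB97M-V/def2-TZVP//B3LYP-D3(BJ)/def2-SVP in the gas phase, in electronic energy, between the minima at the two ends of the path.

The same path also shows a reaction energy of -0.4 kcal/mol at B3LYP-D3(BJ)/def2-SVP in the gas phase, in electronic energy, between the minima at the two ends of the path.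

The step also carries a reaction energy of -13.7 kcal/mol at ωB97M-V/def2-TZVP//B3LYP-D3(BJ)/def2-SVP in the gas phase, in electronic energy, between the separate, relaxed molecules of the two sides.

The blind forecast of -11.0 kcal/mol for the reaction energy in electronic energy between the separate, relaxed molecules of the two sides at ωB97M-V/def2-TZVP//B3LYP-D3(BJ)/def2-SVP in the gas phase lies 2.7 kcal/mol over the calculated value.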